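`CC(=O)c1ccc([C@@H:3]2[CH:1]=[CH:2][CH2:5][S@@:4](=O)[O:7]2)cc1`

The reacting carbon C3 bears one hydrogen and an aryl ring, and that aryl ring carries an acetyl group para to C3. Next to C3 in the sulfur-containing ring stand the alkene carbon C1 and the ring oxygen O7. The step as drawn is `CC(=O)c1ccc([C@@H:3]2[CH:1]=[CH:2][CH2:5][S@@:4](=O)[O:7]2)cc1>>CC(=O)c1ccc(/[CH:3]=[CH:1]\[CH:2]=[CH2:5])cc1.O=[S:4]=[O:7]`.

As drawn, from left to right, this step is a retro-hetero-Diels-Alder loss of sulfur dioxide from a sultine to a diene.

The reactant is a six-membered ring built from C3, C1, C2, C5, S4 and O7. C1 and C2 are joined by the one carbon-carbon double bond of that ring, and each of them bears one hydrogen. C5 is a methylene group between C2 and S4. S4 is bonded to O7 inside the ring and carries a second oxygen outside it, joined by a double bond. C3 and S4 are both drawn as stereocentres.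

Two bonds break: C5-S4 and C3-O7. C2-C1 drops to a single bond, C5-C2 rises to a double bond, and C1-C3 rises to a double bond. O7-S4 rises to a double bond as well, and S4 leaves with its two oxygens as sulfur dioxide. In the diene, C5 is now a methylene end, C3 still bears the aryl ring and its hydrogen, and the new C1-C3 double bond is drawn Z. Neither stereocentre remains in the products. At the saddle point the reacting atoms form a ring of six atoms, and the transition state is endo.

On geometries from B3LYP-D3(BJ)/def2-SVP throughout: electronic energies in the gas phase, with barriers from the reactant at its lowest located minimum. At B3LYP/def2-SVP this step's barrier is 22.1 kcal/mol, at B3LYP-D3(BJ)/def2-SVP 20.2 kcal/mol: a move by -1.9 kcal/mol. Eight of ten of the 78 steps of its class computed alike show a move between -2.1 kcal/mol and +0.3 kcal/mol, with a median of -0.6 kcal/mol: this step lies inside that span. Add the class's median to a barrier at B3LYP/def2-SVP: in eight of ten or more of these steps the sum lay within 1.5 kcal/mol of the barrier at B3LYP-D3(BJ)/def2-SVP; on a next step of the class allow for as much. For this step too the sum came within the allowance: 21.5 kcal/mol, 1.3 kcal/mol from its barrier at B3LYP-D3(BJ)/def2-SVP.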